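Let us draw it on the board first: `CC(C)(C)[C:7]1=[C:9](C)[CH2:4][S@@:6](=O)[O:1][CH2:2]1>>CC(C)(C)[C:7]([C:9](C)=[CH2:4])=[CH2:2].O=[S:6]=[O:1]`. We read a ring of six atoms from this drawing. S6 carries O1 and C4, O1 is joined to C2, and C2 and C4 stand on the two ends of the double bond between C7 and C9. C9 carries a methyl group, and C7 carries a tert-butyl group. The partner member has a methoxycarbonyl group on C7 instead: `COC(=O)[C:7]1=[C:9](C)[CH2:4][S@:6](=O)[O:1][CH2:2]1`. That one group is all we change. It sits on C7, next to C2, an atom that loses a bond.

Now we walk along the arrows. C2-O1 breaks and C4-S6 breaks, C4-C9 and C7-C2 rise to double bonds, and C9-C7 drops to a single bond. O1-S6 rises to a double bond, and sulfur dioxide leaves the open diene.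

What should the change do? The forecaster pictured the tert-butyl group held rigidly against the methyl on C9 and the hydrogens on C2. It reasoned that opening the ring would free C2, and that the reactant would carry this burden more than the transition state. The forecaster expected no such relief from the methoxycarbonyl group. It thought that the conjugation of the ester with the ring alkene would simply continue into the forming diene. It also argued that the electron-withdrawing ester would work against partial positive character at C2. The forecaster concluded that the tert-butyl member would have the lower barrier, and it also guessed the size of the gap.

The level is ωB97M-V/def2-TZVP//B3LYP-D3(BJ)/def2-SVP in the gas phase, the energies are given in electronic energy and a barrier is counted from the reactant at its lowest located minimum, unless something else is named. On the order of the two members, the blind forecast that the tert-butyl member would have the lower barrier does not hold: the barrier in electronic energy above the reactant at its lowest located minimum at ωB97M-V/def2-TZVP//B3LYP-D3(BJ)/def2-SVP in the gas phase for the methoxycarbonyl member, 24.1 kcal/mol, is lower than that for the tert-butyl member, 25.6 kcal/mol. The blind forecast of 2.0 kcal/mol for the gap by which the tert-butyl member would lie below the other, both barriers taken in electronic energy above the reactant at its lowest located minimum at ωB97M-V/def2-TZVP//B3LYP-D3(BJ)/def2-SVP in the gas phase, came out 3.5 kcal/mol too large. Going from one member to the other, the barrier in electronic energy above the reactant at its lowest located minimum at ωB97M-V/def2-TZVP//B3LYP-D3(BJ)/def2-SVP in the gas phase of the tert-butyl member lies 1.5 kcal/mol above that of the methoxycarbonyl member.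

Now we look at each transition state, where the reacting atoms form a ring of six atoms, exo in both members. The charges are IAO charges and the bond orders are of Wiberg's kind, in the IAO basis, at B3LYP-D3(BJ)/def2-SVP. The group on C7 stands next to C2. The next bond to ask about is C2-O1, and then C4-S6. At the transition state of the methoxycarbonyl member, C4-S6 and C2-O1 are about equally far along. How evenly do the two breaking bonds change in each member? Here the synchronicity at the transition state of the tert-butyl member, 0.93, is smaller than that at the transition state of the methoxycarbonyl member, 1.00. And what sits on C2, the atom beside the varied group? The calculation places a charge of -0.13 e on C2 at the transition state of the tert-butyl member and a charge of -0.11 e on C2 at the transition state of the methoxycarbonyl member.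

We widen the view to the rest of the reacting atoms. The two members are about the same in the mean share of their change in bond order that the two breaking bonds have made, the charge on C4, the charge on O1 and the charge on S6, all at the transition state. Where along the path do the two saddle points stand? The transition state is central in both members.

Then we go to the end of the step. The tert-butyl member ends as the diene `C=C(C)C(=C)C(C)(C)C` beside `O=S=O`, and the methoxycarbonyl member ends as the diene `C=C(C)C(=C)C(=O)OC`. For these two ends, the reaction energy in electronic energy between the separate, relaxed molecules of the two sides at ωB97M-V/def2-TZVP//B3LYP-D3(BJ)/def2-SVP in the gas phase for the tert-butyl member, 7.2 kcal/mol, is lower than that for the methoxycarbonyl member, 10.6 kcal/mol.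

We close by looking at the same pair once more, where the barrier in electronic energy above the reactant at its lowest located minimum at B3LYP-D3(BJ)/def2-SVP in the gas phase for the methoxycarbonyl member, 18.9 kcal/mol, is lower than that for the tert-butyl member, 20.8 kcal/mol.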